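In the reaction `O=[C:8]=[CH2:5].CO[C:1](OC)=[CH2:3]>>CO[C:1]1(OC)[C:8](=O)[CH2:5][CH2:3]1`, two bonds have to be made, C5-C3 and C8-C1, and no bond breaks outright. Two double bonds are involved instead: C5-C8 drops to a single bond, and C1-C3 drops to a single bond. The partner `[CH2:5]=[C:8]=O` is ketene, a short chain with a methylene end at C5 and an oxygen on C8. C8 is double-bonded on both sides, to C5 and to that oxygen, and it carries no hydrogen. The partner `[CH2:3]=[C:1](OC)OC` is a ketene acetal: C1 bears two methoxy groups and is double-bonded to C3, which is a methylene end. The drawn connectivity pairs like with like. The two methylene ends, C5 and C3, join to each other, and the two carbons that bear oxygen, C8 and C1, join to each other. Walking round the product `CO[C:1]1(OC)[CH2:3][CH2:5][C:8]1=O` gives the sequence C1, C8, C5, C3 and back to C1, a four-membered ring. C1 keeps both methoxy groups and stands as a ketal carbon right beside the ketone carbon C8. The carbon-oxygen double bond at C8 is drawn in both the ketene and the product, so the ketene oxygen ends as the ketone oxygen. C8 has two bonded neighbours in the ketene and three in the product, whereas C1, C3 and C5 each have three in their partner and four in the product. Every atom of the two partners stays in the product, no hydrogen moves, and all three species are drawn neutral. C5-C3 and C8-C1 form in the same step. One saddle point links the complex of the two partners to the cyclobutanone.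

No structure was relaxed in a solvent: each number there rests on single points at the gas-phase geometries and is set against the gas phase; energies are electronic, at B3LYP-D3(BJ)/def2-SVP, the barrier counted from the complex of the two partners; 0.5 kcal/mol or less counts as about the same. The calculation gives this step a barrier of 39.3 kcal/mol in the gas phase. In acetonitrile the conductor-like model lowers the barrier by 3.0 kcal/mol and SMD lowers it by 2.8 kcal/mol. In toluene the conductor-like model lowers the barrier by 1.6 kcal/mol and SMD lowers it by 1.5 kcal/mol. Acetonitrile leaves the barrier 1.4 kcal/mol below where toluene leaves it, both in the conductor-like model. The charges are IAO charges. The labelled atoms are C1, C3, C5 and C8, the carbons of the cyclobutanone as drawn: C5-C3 and C8-C1 form at them, and C5-C8 and C1-C3 drop to single bonds. The labelled atoms bear 0.59 e less charge, whatever its sign, at the transition state than at the reactant end of the path. In every 100 steps computed alike whose labelled atoms bear over 0.10 e less charge, signs aside, at the transition state, acetonitrile in the conductor-like model lowers the barrier in 31, raises it in 33 and leaves it about the same in 36: this step belongs to the 31 with the lower barrier; in SMD acetonitrile lowers this step's barrier.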